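The starting molecule `C/C(OC(C)C)=[C:6]1/[CH2:9][C:1](=O)[O:7]1` is a lactone with a four-membered ring. C1 is the carbonyl carbon, bonded to the ring oxygen O7 and to the methylene carbon C9. C6 links O7 to C9 and carries an exocyclic double bond to a carbon that bears a methyl group and an isopropoxy group. Two ways of taking this ring apart start from here. The loss of carbon dioxide is drawn as `C/C(OC(C)C)=[C:6]1/[CH2:9][C:1](=O)[O:7]1>>CC(OC(C)C)=[C:6]=[CH2:9].O=[C:1]=[O:7]`. C9-C1 and O7-C6 break on this path, C9-C6 and C1-O7 rise to double bonds, and the products are `C=C=C(C)OC(C)C`, an allene, and `O=C=O`. The loss of a ketene is drawn as `C/C(OC(C)C)=[C:6]1/[CH2:9][C:1](=O)[O:7]1>>CC(OC(C)C)=[C:6]=[O:7].O=[C:1]=[CH2:9]`. C9-C6 and C1-O7 break on this path, C9-C1 and O7-C6 rise to double bonds, and the products are the isopropoxy-bearing ketene `CC(=[C:6]=[O:7])OC(C)C` and the parent ketene `[CH2:9]=[C:1]=O`. C6 thus parts from O7 on one path and from C9 on the other, while C1 parts from C9 on one path and from O7 on the other.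

The forecaster reasoned that the acyl carbon-oxygen bond would be the weakest link of the ring. On the ketene path C6 would simply turn its existing double bond into a cumulene. The forecaster mistakenly thought that each fragment would start close to its final hybridization, when in fact every ring carbon changes hybridization on either path. The donor oxygen was wrongly thought to stabilise the alkoxy-bearing ketene, whereas an alkoxy group is known to destabilise a ketene. The forecaster judged that O7-C6 would be a strong vinyl bond. Forcing C6 into the linear centre of an allene would be demanding as well. The forecaster reasoned that the lost conjugation of O7 with the double bond would have to be paid for at the transition state. The driving force from forming carbon dioxide should arrive too late to lower the saddle. The forecaster expected that the loss of a ketene would show the lower barrier, and it guessed a definite gap between the two.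

What follows is electronic energy at ωB97M-V/def2-TZVP on geometries from B3LYP-D3(BJ)/def2-SVP in the gas phase wherever nothing else is named, with each barrier counted from the reactant at its lowest located minimum. Concerning the ranking of the two barriers, the blind forecast that the loss of a ketene path would have the lower barrier does not hold: the barrier in electronic energy above the reactant at its lowest located minimum at ωB97M-V/def2-TZVP//B3LYP-D3(BJ)/def2-SVP in the gas phase on the loss of carbon dioxide path, 50.2 kcal/mol, is lower than that on the loss of a ketene path, 51.9 kcal/mol. The blind forecast of 8.0 kcal/mol for the gap by which the loss of a ketene path would lie below the other, both barriers taken in electronic energy above the reactant at its lowest located minimum at ωB97M-V/def2-TZVP//B3LYP-D3(BJ)/def2-SVP in the gas phase, came out 9.7 kcal/mol too large.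

What happens to the ring bonds on the way up to each saddle point? Bond orders are Wiberg bond orders in the IAO basis, at B3LYP-D3(BJ)/def2-SVP. Take the path that sheds carbon dioxide: C9-C1 stands at 44% of its change in bond order at the transition state of the loss of carbon dioxide path, while O7-C6 stands at 78% of its change in bond order. At the transition state of the loss of a ketene path, C1-O7 is further along than C9-C6 is the matching statement for the other path, and its two bonds read as follows: C9-C6 stands at 20% of its change in bond order at the transition state of the loss of a ketene path, while C1-O7 stands at 83% of its change in bond order. For the carbon dioxide path the corresponding statement is that at the transition state of the loss of carbon dioxide path, O7-C6 is further along than C9-C1.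

Now the two barriers side by side: the barrier in electronic energy above the reactant at its lowest located minimum at ωB97M-V/def2-TZVP//B3LYP-D3(BJ)/def2-SVP in the gas phase of the loss of a ketene path lies 1.7 kcal/mol above that of the loss of carbon dioxide path. In the calculation, the loss of carbon dioxide path is favoured over the loss of a ketene path, of the paths computed.

How far along does each saddle point stand? The mean share of their change in bond order that the two breaking bonds have made at the transition state of the loss of carbon dioxide path, 61%, is larger than that at the transition state of the loss of a ketene path, 52%. In the same terms, the transition state of the loss of carbon dioxide path is late, and the transition state of the loss of a ketene path is central. How evenly do the two breaking bonds of each path move? The synchronicity at the transition state of the loss of carbon dioxide path, 0.72, is larger than that at the transition state of the loss of a ketene path, 0.40. What of the two product sides? The reaction energy in electronic energy between the separate, relaxed molecules of the two sides at ωB97M-V/def2-TZVP//B3LYP-D3(BJ)/def2-SVP in the gas phase on the loss of a ketene path, 37.8 kcal/mol, is higher than that on the loss of carbon dioxide path, -0.9 kcal/mol. How far does the gap hang on the level? The barrier in electronic energy above the reactant at its lowest located minimum at B3LYP-D3(BJ)/def2-SVP in the gas phase on the loss of a ketene path, 48.0 kcal/mol, is higher than that on the loss of carbon dioxide path, 46.2 kcal/mol.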